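The bonds to be made and broken in this case can be read from the reaction as drawn, `O=C(c1cccc([C:7]#[N+:9][S-:8])c1)C(F)(F)F.C[CH:6]=[CH2:5]>>C[C@H:6]1[S:8][N:9]=[C:7](c2cccc(C(=O)C(F)(F)F)c2)[CH2:5]1`. Two new bonds form, C7-C5 and S8-C6, and the drawing shows no bond that is lost outright. Two bonds change their order: C7-N9 drops from a triple to a double bond, and C5-C6 drops to a single bond.

Consider the first reactant, `O=C(c1cccc([C:7]#[N+:9][S-:8])c1)C(F)(F)F`. Its reacting unit is a chain of three atoms, C7, N9 and S8, drawn with a triple bond between carbon and nitrogen, a formal positive charge on N9 and a formal negative charge on S8. C7 is attached to an aryl ring, and the same ring carries, in a meta relationship, a ketone whose carbonyl carbon bears a trifluoromethyl group. The second reactant, `[CH2:5]=[CH:6]C`, is propene: C5 is its methylene end, and C6 is the alkene carbon that bears the methyl group.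

The product, `C[C@@H:6]1[CH2:5][C:7](c2cccc(C(=O)C(F)(F)F)c2)=[N:9][S:8]1`, contains a five-membered ring of C5, C6, S8, N9 and C7. Each end of the three-atom chain has taken one alkene carbon: C7 is now bonded to C5, and S8 to C6. N9 stays bonded to S8 and carries the double bond to C7, and the formal charges of the first reactant are gone. C6 has become a stereocentre, bonded to the methyl group, to S8, to C5 and to a hydrogen. C5 has become a ring methylene between C6 and C7. The aryl ring stays on C7, and the ketone and its trifluoromethyl group stand outside the bonds that change.

Each number in a solvent rests on single points at the gas-phase geometries, in electronic energy at B3LYP-D3(BJ)/def2-SVP, and is set against the gas phase; the barrier is counted from the complex of the two partners; up to 0.5 kcal/mol counts as about the same. The calculation finds a barrier of 11.7 kcal/mol in the gas phase. The conductor-like model raises the barrier by 1.1 kcal/mol in acetonitrile and raises it by 0.5 kcal/mol in toluene: the second counts as about the same as in the gas phase. SMD raises the barrier by 1.2 kcal/mol in acetonitrile and raises it by 0.6 kcal/mol in toluene. For each solvent the two continuum models, the conductor-like one and SMD, give barriers within 0.5 kcal/mol of each other. The charges are IAO charges. The labelled atoms are, as drawn, C7, N9 and S8 of the three-atom chain and C5 and C6 of the alkene; at them C7-C5 and S8-C6 form, C7-N9 drops to a double bond and C5-C6 drops to a single bond. The labelled atoms bear about as much charge, whatever its sign, at the transition state as at the reactant end of the path. Of every 100 steps computed alike whose labelled atoms bear about as much charge, signs aside, at the transition state, acetonitrile in the conductor-like model lowers the barrier in 46, leaves it about the same in 36 and raises it in 18: this step is one of the 18 with the higher barrier; in SMD acetonitrile raises this step's barrier.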